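`CC(=O)c1ccc([C:9]2=[C:5](Cl)[C:7](=[O:4])[C:10](=[O:8])[O:3]2)cc1>>CC(=O)c1ccc([C:9]([C:5](Cl)=[C:7]=[O:4])=[O:3])cc1.[C-:10]#[O+:8]`

`CCO[C:9]1=[C:5](Cl)[C:7](=[O:4])[C:10](=[O:8])[O:3]1>>CCO[C:9]([C:5](Cl)=[C:7]=[O:4])=[O:3].[C-:10]#[O+:8]`

As drawn, from left to right, either reaction is a loss of carbon monoxide from a furan-2,3-dione to an alpha-oxoketene.

One group separates the two reactions, and it stands on C9: the 4-acetylphenyl member carries a benzene ring there, bonded through a ring carbon, with an acetyl group at the para position, while the ethoxy member carries an ethoxy group, bonded through its oxygen. Each reactant contains a five-membered ring of four carbons and one oxygen. Going round that ring, the atoms are O3, C9, C5, C7 and C10. C9 and C5 share the ring's carbon-carbon double bond, and C5 bears the chlorine. C7 bears the carbonyl oxygen O4, and C10 bears the carbonyl oxygen O8. C10 is also bonded to O3, so that end of the ring is a cyclic ester. In both members, O3-C10 breaks and C10-C7 breaks, and no new bond forms between separate atoms. C10 departs with O8 as carbon monoxide, and the ring is gone. In the open chain, O3-C9 rises to a double bond, C5-C9 drops to a single bond, and C7-C5 rises to a double bond; in the carbon monoxide, C10-O8 rises to a triple bond. The changed group sits on neither breaking bond: C9 is next to O3, which is one end of O3-C10. The main product carries the group on the new carbonyl carbon C9, a ketone in the 4-acetylphenyl member and an ester in the ethoxy member. C9 is joined through the chlorine-bearing C5 to the ketene unit of C7 and O4.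

All barriers here are electronic energies in the gas phase; a gap is called only where it is larger than 1.0 kcal/mol; either member's barrier starts from the reactant at its lowest located minimum; the geometries come from B3LYP-D3(BJ)/def2-SVP for both levels.

The 4-acetylphenyl member's barrier stands at 35.0 kcal/mol and the ethoxy member's at 20.8 kcal/mol at B3LYP-D3(BJ)/def2-SVP; the gap is 14.2 kcal/mol, and the lower barrier is the ethoxy member's.

At ωB97M-V/def2-TZVP the barrier is 32.6 kcal/mol for the 4-acetylphenyl member and 20.1 kcal/mol for the ethoxy member; the gap is 12.5 kcal/mol, and the lower barrier is the ethoxy member's.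

Between B3LYP-D3(BJ)/def2-SVP and ωB97M-V/def2-TZVP the two barriers move by -2.4 kcal/mol (the 4-acetylphenyl member) and -0.7 kcal/mol (the ethoxy member); the ethoxy member's barrier less the 4-acetylphenyl member's makes a gap of -14.2 kcal/mol before the change and of -12.5 kcal/mol after, a move of 1.7 kcal/mol.

For the 345 pairs counted in this class, which 238 reactions make up, the same change of level moves a barrier by 0.7 kcal/mol in the median and a pair's gap by 0.5 kcal/mol, sizes without sign; eight of ten gaps move by 1.9 kcal/mol or less; among the 196 pairs with a called gap at B3LYP-D3(BJ)/def2-SVP the order is the same at ωB97M-V/def2-TZVP for 171, the other way round for 2 and too close to call for 23; the count takes in this pair too.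

Should a further pair of this class come up, the estimate of the gap at ωB97M-V/def2-TZVP is the gap at B3LYP-D3(BJ)/def2-SVP, to within 1.9 kcal/mol in eight cases of ten; against a gap's 0.5 kcal/mol, a barrier's own median move is 0.7 kcal/mol: more, but not twice as much; these numbers are on the change of level alone, not on how true either level is.

For this pair the gap's move is 1.7 kcal/mol: within the 1.9 kcal/mol that covers eight cases of ten; and the order stands: the lower barrier is the ethoxy member's at B3LYP-D3(BJ)/def2-SVP and at ωB97M-V/def2-TZVP.

How often such an estimate holds was counted on some computed cases of the class; for further cases it may hold less often.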